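The bonds to be made and changed can be read from the drawing, `[OH+]=C([CH:1]=[CH2:2])[C:9](OC(F)(F)F)=[CH2:5]>>OC1=[C:9](OC(F)(F)F)[CH2:5][CH2:2][CH+:1]1`: C2-C5 forms, C2-C1 drops to a single bond and C9-C5 drops to a single bond. As drawn, from left to right, this step is a Nazarov cyclisation.

The reactant, `[CH2:2]=[CH:1]C(=[OH+])[C:9](=[CH2:5])OC(F)(F)F`, is an open chain of five carbons with a ketone at its centre. The ketone is protonated on oxygen, and the formal positive charge stands on that oxygen. The central carbon carries this oxygen and two arms, and each arm is a carbon-carbon double bond. In one arm, C1 is joined to the central carbon and bears one hydrogen, and C2 is a methylene end with two hydrogens. In the other arm, C9 is joined to the central carbon and C5 is the methylene end. C9 bears a trifluoromethoxy group, attached through its oxygen. C2 and C5 are the two atoms that have to meet, one at the end of each arm. Nothing beyond hydrogen sits on either of them, and the reactant holds no ring.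

The product, `OC1=[C:9](OC(F)(F)F)[CH2:5][CH2:2][CH+:1]1`, has a five-membered carbon ring, closed by the new C2-C5 bond. The ring holds the former central carbon, C9, C5, C2 and C1. The former ketone oxygen is now a hydroxyl group on its ring carbon, and that carbon has a double bond to C9, which still bears the trifluoromethoxy group. C5 and C2 are ring methylene units, and C1 bears one hydrogen and the formal positive charge.

In this class one molecule passes through the saddle point; level, geometries and harmonic frequencies: B3LYP-D3(BJ)/def2-SVP, gas phase; both barriers count from the reactant at its lowest located minimum. Added here is the change in zero-point energy, the energy that a molecule's vibrations keep even at absolute zero. The barrier goes from 19.1 kcal/mol in electronic energy to 18.6 kcal/mol with zero-point energy: by -0.5 kcal/mol. In the 133 reactions counted for this class the median correction is -0.8 kcal/mol, four in five from -1.0 kcal/mol to -0.5 kcal/mol. A margin of 0.3 kcal/mol around the electronic barrier less 0.8 kcal/mol took in at least four in five of these reactions: keep it for a further reaction. Here: 19.1 kcal/mol less 0.8 kcal/mol leaves 18.3 kcal/mol, against 18.6 kcal/mol computed: 0.3 kcal/mol apart, inside the margin.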